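Student: How much does the computed barrier of this step depend on the calculation, and what do I allow for on a next step of its kind?

Tutor: Start with what sits on and next to the reacting atoms in the drawing, `c1cc(N2[CH2:7][CH:2]=[CH:1][CH2:8]2)ccn1>>c1cc(-n2[cH:7][cH:2][cH:1][cH:8]2)ccn1.[H][H]`. The step drawn here, read from left to right, is a loss of dihydrogen from a five-membered ring (a 1,4-elimination across the ring). The reactant `[CH:1]1=[CH:2][CH2:7]N(c2ccncc2)[CH2:8]1` holds one ring of five atoms: the nitrogen, C7, C2, C1 and C8. C7 and C8 are both bonded to that nitrogen, and each bears two hydrogens, H7 on C7 and H8 on C8 being the ones that leave. C2 and C1 are the alkene carbons between them, each with one hydrogen, and C7 stands next to C2, C8 next to C1. The ring nitrogen also carries a pyridine ring through the carbon opposite the pyridine nitrogen. Two bonds break, C7-H7 and C8-H8, and one forms, H7-H8, which is the dihydrogen molecule. C2-C1 drops to a single bond, while C7-C2 and C1-C8 rise to double bonds. The new ring in `[cH:1]1[cH:2][cH:7]n(-c2ccncc2)[cH:8]1` is a pyrrole, with one hydrogen left on each of C7 and C8.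

On geometries from B3LYP-D3(BJ)/def2-SVP throughout: electronic energies in the gas phase, with barriers from the reactant at its lowest located minimum. 59.3 kcal/mol at M06-2X/def2-TZVP, 57.9 kcal/mol at ωB97M-V/def2-TZVP: this step's barrier moves by -1.4 kcal/mol between the two. Computed alike, 266 steps of its class show a median move of -1.1 kcal/mol; eight of ten of those steps lie between -1.7 kcal/mol and -0.9 kcal/mol: this step lies inside that span. The barrier at ωB97M-V/def2-TZVP of a next step computed alike is estimated by its barrier at M06-2X/def2-TZVP with the class's median added, give or take 0.6 kcal/mol: for eight of ten or more of the counted steps the allowance was enough. The bare distance between this step's two barriers is 1.4 kcal/mol; after the median is added the sum, 58.2 kcal/mol, stands 0.3 kcal/mol away, within the allowance. The 266 steps counted include this step.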